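We start with what stands on the board: a four-membered ring holding one nitrogen and, across from it, a ketone carbon, with a methyl group on the nitrogen. The whole change is `O=C1C[N:3]([CH3:6])[CH2:1]1>>O=C1C[NH:3][CH2:6][CH2:1]1`. The product is a five-membered ring with a free amine hydrogen. Two bonds form, C6-C1 and N3-H6, and two bonds break, C6-H6 and N3-C1.

In e, and in the order reactant end of the path, transition state, product end, the named atoms bear these IAO charges, at B3LYP-D3(BJ)/def2-SVP: C6 -0.27, -0.59, -0.14; H6 0.14, 0.31, 0.23; N3 -0.25, -0.19, -0.40; C1 -0.20, -0.22, -0.32.

C6 is the methyl carbon on the ring nitrogen, and in the product it sits inside the ring as a methylene between N3 and C1; at the transition state C6 is more negative than at the reactant end of the path, by 0.32 e, and than at the product end, by 0.45 e. H6 is one of the three hydrogens of that methyl group, and in the product it is the hydrogen on the amine nitrogen; on the way to the transition state H6 has become more positive by 0.17 e: the largest such shift among the named atoms.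

The Wiberg bond orders (IAO basis, at B3LYP-D3(BJ)/def2-SVP) of the bonds that change, again at the reactant end of the path, the transition state and the product end: C6-C1 0.00, 0.05, 1.00; N3-H6 0.00, 0.56, 0.92; C6-H6 0.96, 0.32, 0.00; N3-C1 1.00, 0.94, 0.03.

The reacting atoms form a ring of four atoms at the transition state, with H6 bridging the methyl carbon and the nitrogen next to it. For the bond from the methyl carbon to its hydrogen and the bond from that carbon to the ring methylene C1, the calculation finds that at the transition state C6-H6, which breaks, has gone through 67% of its change in bond order, the most among the bonds that form or break, and C6-C1, which forms, through 5%, the least.

A synchronicity of 1 would mean that the bonds that form or break (C6-C1, N3-H6, C6-H6 and N3-C1) have all gone through the same share of their change in bond order at the transition state; it is 0.44.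

Reactant end of the path, transition state, product end: in that order, the sum of the Wiberg orders of the changing bonds that end at one atom: C6 (C6-C1 and C6-H6): 0.96, 0.37, 1.00, the transition state's the lowest of the three; H6 (N3-H6 and C6-H6): 0.96, 0.88, 0.92, all three within 0.10 of each other.

Of every 100 named atoms, in the steps computed for this set as this one was, that have two or more changing bonds and are more negative at the transition state than at either end of the path, the sum of these bonds' orders is lowest at the transition state, by 0.10 or more against both ends, in 95, neither lowest nor highest by that much in 5, and highest in 0; C6 is one of the 95 with the lowest sum at the transition state.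

For this passage of the methyl carbon into the ring we get an 82.9 kcal/mol barrier in electronic energy above the minimum at the reactant end of the path at ωB97M-V/def2-TZVP//B3LYP-D3(BJ)/def2-SVP in the gas phase.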